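Which bonds have to be made and which broken in `CCC[C:10](=[C:3]=[O:8])[C:6](C)=[O:5].C[C:1]#[CH:2]>>CCC[c:10]1[c:3](=[O:8])[cH:2][c:1](C)[o:5][c:6]1C`? As drawn, from left to right, this step is a [4+2] cycloaddition of an alpha-oxoketene with an alkyne to a 4H-pyran-4-one. Start with the two bonds that form, O5-C1 and C3-C2. Does any bond break outright? As drawn, none does: every other change on the way across the arrow is a change of bond order.

What are you looking at on the left? The alpha-oxoketene `CCC[C:10](=[C:3]=[O:8])[C:6](C)=[O:5]` has a cumulated chain: C10 is double-bonded to C3, and C3 is double-bonded to O8. C10 also bears a propyl chain and the acetyl carbon C6, and C6 holds a methyl group and the double-bonded oxygen O5. The alkyne `C[C:1]#[CH:2]` is propyne, with a triple bond between C1 and C2. C1 bears a methyl group and C2 bears a hydrogen.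

Which ends meet? O5 bonds to C1, the alkyne carbon with the methyl group. C3 bonds to C2, the alkyne carbon with the hydrogen.

And the bonds between those atoms? O5-C6 drops to a single bond. C6-C10 rises to a double bond. C10-C3 drops to a single bond. C1-C2 drops from a triple to a double bond. C3-O8 is drawn double on both sides of the arrow, so the drawing gives it no change.

What is new in `CCC[c:10]1[c:6](C)[o:5][c:1](C)[cH:2][c:3]1=[O:8]`? A six-membered ring has closed, with O5 as its ring oxygen, now bonded to both C1 and C6, and C3 as its ketone carbon.

Gas phase, electronic energies, barriers from the separated molecules; the geometries come from B3LYP-D3(BJ)/def2-SVP. Between M06-2X/def2-TZVP and ωB97M-V/def2-TZVP this step's barrier moves by -1.2 kcal/mol: from 23.8 kcal/mol to 22.6 kcal/mol. The 127 steps of its class computed alike show -1.0 kcal/mol in the median for that change, eight of ten between -1.6 kcal/mol and -0.3 kcal/mol: this step lies inside that span. Add the class's median to a barrier at M06-2X/def2-TZVP: in eight of ten or more of these steps the sum lay within 0.7 kcal/mol of the barrier at ωB97M-V/def2-TZVP; on a next step of the class allow for as much. For this step the sum is 22.8 kcal/mol and the barrier at ωB97M-V/def2-TZVP 22.6 kcal/mol: 0.2 kcal/mol apart, within the allowance; with nothing added the two barriers lie 1.2 kcal/mol apart; this step is itself among the 127 steps counted.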